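`COC[n:8]1[n:7][c:2](-c2ccccc2)[o:9][c:6]1=O`

In the reactant a methoxymethyl group sits on N8 and a phenyl group on C2, while C6 carries a carbonyl oxygen and stands between N8 and O9: `COC[n:8]1[n:7][c:2](-c2ccccc2)[o:9][c:6]1=O>>COC[N-:8][N+:7]#[C:2]c1ccccc1.O=[C:6]=[O:9]`. As drawn, from left to right, this step is a loss of carbon dioxide from a 1,3,4-oxadiazol-2(3H)-one to a nitrile imine. The reactant `COC[n:8]1[n:7][c:2](-c2ccccc2)[o:9][c:6]1=O` has a five-membered ring of two nitrogen atoms, two carbon atoms and one oxygen atom. Around that ring, N8 is bonded to N7 and C6, N7 to C2, C2 to O9, and O9 to C6. N8 is joined through the methylene carbon of its substituent to an ether oxygen, which ends in a methyl group. C2 bears the phenyl ring directly and is bonded to two ring heteroatoms, N7 and O9. C6 is bonded to three heteroatoms: N8, O9 and the carbonyl oxygen. Two bonds of the ring break in this step, C2-O9 and N8-C6. These two bonds share no atom, so the ring opens into two fragments: one holds N8, N7 and C2, and the other holds C6, O9 and the carbonyl oxygen. The fragment with C6 is carbon dioxide, `O=[C:6]=[O:9]`, in which C6-O9 rises to a double bond beside the carbonyl bond of the reactant, so that C6 bears two double bonds to oxygen. The other fragment is the open chain `COC[N-:8][N+:7]#[C:2]c1ccccc1`, in which C2-N7 is drawn as a triple bond. N7 carries a formal positive charge and N8 a formal negative charge, N8 keeps the methoxymethyl group, and C2 keeps the phenyl group. Both barriers count from the reactant at its lowest located minimum, at B3LYP-D3(BJ)/def2-SVP, with geometries and harmonic frequencies of that level, as an ideal gas at 298.15 K and 1 atm; in this class one molecule passes through the saddle point. A Gibbs free energy of activation adds to the electronic barrier the changes in zero-point energy, thermal enthalpy and, times minus the temperature, entropy. 52.2 kcal/mol in electronic energy, 48.4 kcal/mol in free energy: a correction of -3.8 kcal/mol. One molecule keeps its translation and nearly all its rotation: the entropy term alone comes to -1.5 kcal/mol. 83 reactions counted for the class: a median correction of -5.0 kcal/mol, four in five between -5.7 kcal/mol and -4.2 kcal/mol; here it lies over that range. Taking 5.0 kcal/mol off the electronic barrier of each of these reactions gave the one in free energy to within 0.8 kcal/mol in at least four cases in five: the margin to keep. What the median correction gives here, 47.2 kcal/mol, misses the computed 48.4 kcal/mol by 1.2 kcal/mol: outside the margin.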